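Question: for the cycloaddition `FC(F)(F)[C:2]([CH:6]=[CH2:7])=[CH2:4].CO/[CH:5]=[CH:1]/C#N>>CO[C@@H:5]1[CH2:7][CH:6]=[C:2](C(F)(F)F)[CH2:4][C@H:1]1C#N`, how high is the barrier, and what does each level of theory make of one and the same saddle point?

Answer. Start with the groups on the reacting atoms. In the diene `FC(F)(F)[C:2]([CH:6]=[CH2:7])=[CH2:4]` the trifluoromethyl group sits on C2, an inner carbon; C4 and C7 are the two methylene ends and C6 bears only hydrogen. In the alkene `CO/[CH:5]=[CH:1]/C#N` the methoxy group sits on C5 and the cyano group on C1, on opposite sides of the double bond as drawn. The product `CO[C@@H:5]1[CH2:7][CH:6]=[C:2](C(F)(F)F)[CH2:4][C@H:1]1C#N` is a cyclohexene, so two bonds form: C7-C5 is a new bond, and C4-C1 is a new bond as well. Within the diene, C7-C6 drops to a single bond and C2-C4 drops to a single bond, while C6-C2 rises to a double bond. In the alkene, C5-C1 drops to a single bond. The methoxy-bearing carbon is thus joined to the methylene end next to C6, and the cyano-bearing carbon to the methylene end next to the carbon with the trifluoromethyl group. At the saddle point the reacting atoms form a ring of six atoms, and the approach is exo.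

How high does this saddle point lie, and how does the answer depend on the level chosen? A convention is needed before any energy: the level is B3LYP-D3(BJ)/def2-SVP in the gas phase and the energies are given in electronic energy, unless something else is named; a barrier is counted from the separated molecules. All geometries were optimised at that level, and every other level is a single point on them.

For the geometry's own level the calculation gives a barrier of 17.0 kcal/mol in electronic energy above the separated molecules at B3LYP-D3(BJ)/def2-SVP in the gas phase. The product side comes out with a -41.5 kcal/mol reaction energy in electronic energy between the separate, relaxed molecules of the two sides at B3LYP-D3(BJ)/def2-SVP in the gas phase.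

What does the dispersion term contribute? With the term left out, the result is a barrier of 27.3 kcal/mol in electronic energy above the separated molecules at B3LYP/def2-SVP//B3LYP-D3(BJ)/def2-SVP in the gas phase. Stated as a shift, at B3LYP-D3(BJ)/def2-SVP, in electronic energy, the D3(BJ) dispersion term lowers the barrier, counted from the separated molecules, by 10.3 kcal/mol.

What does the other basis set do with the term kept? Here the saddle point shows a barrier of 16.4 kcal/mol in electronic energy above the separated molecules at B3LYP-D3(BJ)/6-31G(d)//B3LYP-D3(BJ)/def2-SVP in the gas phase. In the comparison, set against B3LYP-D3(BJ)/def2-SVP, B3LYP-D3(BJ)/6-31G(d)//B3LYP-D3(BJ)/def2-SVP moves the barrier, counted from the separated molecules, by 0.6 kcal/mol, which counts as about the same, both in electronic energy in the gas phase.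

Next come the three remaining levels, taken by name. One of them yields a barrier of 21.4 kcal/mol in electronic energy above the separated molecules at M06-2X/6-311+G(d,p)//B3LYP-D3(BJ)/def2-SVP in the gas phase, along with a -43.8 kcal/mol reaction energy in electronic energy between the separate, relaxed molecules of the two sides at M06-2X/6-311+G(d,p)//B3LYP-D3(BJ)/def2-SVP in the gas phase. As for its shift, set against B3LYP-D3(BJ)/def2-SVP, M06-2X/6-311+G(d,p)//B3LYP-D3(BJ)/def2-SVP raises the barrier, counted from the separated molecules, by 4.4 kcal/mol, both in electronic energy in the gas phase. For the next level, set against B3LYP-D3(BJ)/def2-SVP, ωB97X-D/def2-TZVP//B3LYP-D3(BJ)/def2-SVP raises the barrier, counted from the separated molecules, by 7.9 kcal/mol, both in electronic energy in the gas phase. For the remaining one, set against B3LYP-D3(BJ)/def2-SVP, ωB97M-V/def2-TZVP//B3LYP-D3(BJ)/def2-SVP raises the barrier, counted from the separated molecules, by 7.0 kcal/mol, both in electronic energy in the gas phase.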